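`C/[N:6]=[N+:2](\C)[N-:3]C(=O)C(F)(F)F.Cl[C:7]#[CH:5]`

What happens to the barrier of this ring closure when the trifluoroacetyl group on N3 gives way to an ethoxycarbonyl group?

The trifluoroacetyl member runs as `C/[N:6]=[N+:2](\C)[N-:3]C(=O)C(F)(F)F.Cl[C:7]#[CH:5]>>C[N:6]1[N:2](C)[N:3](C(=O)C(F)(F)F)[C:7](Cl)=[CH:5]1`. The chain N6, N2, N3 meets the two carbons of the alkyne: N6-C5 forms at one end and N3-C7 at the other. C5 carries the hydrogen and C7 the chlorine. The ethoxycarbonyl member starts from `CCOC(=O)[N-:3]/[N+:2](C)=[N:6]/C` and meets the same alkyne, `C#CCl`, with the same labels.

The varied group stands directly on N3, an atom that gains a bond in this step. N6 gains a bond too, and it lies at the other end of the chain, with N2 and its methyl group in between. The methyl groups on N2 and N6 are the same in both members. Three questions arise. How high is each barrier? Does the change at N3 show up in N3-C7, the bond at the atom that carries the group, or also in N6-C5? And where does each step end?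

The barrier comes first. All energies here keep to one convention: the level is ωB97M-V/def2-TZVP//B3LYP-D3(BJ)/def2-SVP in the gas phase and the energies are given in electronic energy, unless something else is named; a barrier is counted from the separated molecules. In the calculation, going from the trifluoroacetyl member to the ethoxycarbonyl member lowers the barrier in electronic energy above the separated molecules at ωB97M-V/def2-TZVP//B3LYP-D3(BJ)/def2-SVP in the gas phase by 2.1 kcal/mol, from 13.9 kcal/mol to 11.8 kcal/mol.

Next come the bonds at the saddle point, with N3-C7 as the bond to look at, then N6-C5. Bond orders are Wiberg bond orders in the IAO basis, at B3LYP-D3(BJ)/def2-SVP. As for the position along the path, the transition state is early in both members. Has either bond come further in one member than in the other, and do the two bonds change as evenly? Side by side, the two members are about the same in the mean share of their change in bond order that the two forming bonds have made, the share of its change in bond order that N6-C5 has made, the share of its change in bond order that N3-C7 has made and the synchronicity, all at the transition state.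

Each step ends in a ring of five atoms, `C[N:6]1[CH:5]=[C:7](Cl)[N:3](C(=O)C(F)(F)F)[N:2]1C` for the trifluoroacetyl member and `CCOC(=O)[N:3]1[C:7](Cl)=[CH:5][N:6](C)[N:2]1C` for the ethoxycarbonyl member, with the group still on N3 and the chlorine on C7. For the overall step, the reaction energy in electronic energy between the separate, relaxed molecules of the two sides at ωB97M-V/def2-TZVP//B3LYP-D3(BJ)/def2-SVP in the gas phase for the trifluoroacetyl member, -63.2 kcal/mol, is higher than that for the ethoxycarbonyl member, -65.1 kcal/mol.

A last question remains: how do the two barriers stand at the level of the geometries? There, the barrier in electronic energy above the separated molecules at B3LYP-D3(BJ)/def2-SVP in the gas phase for the trifluoroacetyl member, 8.3 kcal/mol, is higher than that for the ethoxycarbonyl member, 6.5 kcal/mol.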